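The drawn reaction, `FC(F)(F)c1ccc(cc1)CNC([C@@H]1[C@H]2CC[C@H](O2)[CH:1]1)=O.[CH2:8]=[CH:7]C(OC)=O>>c1(ccc(C(F)(F)F)cc1)CNC(=O)[C@H]1[C@@H:1]([CH2:8][CH:7]C(=O)OC)[C@@H]2CC[C@H]1O2`, puts an amide group next to the reacting carbon of the substrate: C1 carries one hydrogen and the unpaired electron, and its two ring neighbours are the amide-bearing carbon and a bridgehead carbon bonded to the bridging oxygen. In the methyl acrylate, C7 bears the ester group and C8 is the unsubstituted methylene end of the double bond. The two sides of the drawing show what must change: C1-C8 forms, and C8-C7 becomes single, with the unpaired electron on C7 in the product. In kind, the step is an addition of a carbon radical to an alkene that carries an acceptor group.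

The forecaster judged the ring radical to be mildly nucleophilic and expected the ester group to lower the acceptor orbital of the alkene, which would give a favourable polar match. The forecaster reasoned that the bridging oxygen should slightly reduce this nucleophilicity, while a somewhat pyramidal radical centre should make the radical more reactive. The forecaster argued that contacts between the two partners would be partly lost at the transition state, and that tighter modes there would add a small free-energy penalty. The forecaster expected an early transition state, with the forming C1-C8 bond long there.

How far have the two bonds changed at the saddle point? The alkene bond shows a C8-C7 distance of 1.33 Å at the reactant end. Next come C8-C7 measuring 1.35 Å at the saddle and C1-C8 measuring 2.30 Å at the saddle point. For the forming bond, the guess of 2.31 Å for C1-C8 is 0.01 Å longer than the calculated value. Then come C1-C8 measuring 1.54 Å at the path's end and C8-C7 measuring 1.48 Å in the path's last minimum.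

How high is the step? For the energies, the zero is the complex of both partners, with gas-phase free energy (Grimme's treatment of low modes, 1 atm and 298 K). The energies and geometries were computed with OrbMol v2 (a neural network potential). The calculation finds a barrier of 11.0 kcal/mol. The blind forecast of 7.0 kcal/mol for the barrier lies 4.0 kcal/mol under the calculated value. For the step as a whole, the computed value is a reaction energy of -18.3 kcal/mol, between the two end minima. The start is one located arrangement of the partners, in one conformer, which need not be the lowest. The potential was fitted to ωB97M-V in def2-TZVPD.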